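`C[C:1](=O)[O:4]/[CH:8]=[C:7](/F)[C:3](C)=[O:6]`

The acetyl carbon C1 sits on the oxygen O4, and O4 is bonded to C8, which bears one hydrogen. C8 is double-bonded to C7, and C7 bears a fluorine and is joined to C3. C3 carries a methyl group and is double-bonded to the ketone oxygen O6. In the reactant O6 is bonded to C3 alone.

The step as drawn is `C[C:1](=O)[O:4]/[CH:8]=[C:7](/F)[C:3](C)=[O:6]>>C[C:1](=O)[O:6]/[C:3](C)=[C:7](/F)[CH:8]=[O:4]`.

The step drawn here, read from left to right, is a 1,5-shift of an acyl group between the two oxygens of an enol ester of a 1,3-dicarbonyl compound.

O6-C1 forms and O4-C1 breaks. C3-C7 rises to a double bond, C8-O4 rises to a double bond, O6-C3 drops to a single bond and C7-C8 drops to a single bond. The methyl group on C1, the methyl group on C3 and the fluorine on C7 stay where they are.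

From these structures the forecaster reasoned that an acyl carbon should be handed over by attack of a nucleophile and then loss of the leaving oxygen. The forecaster therefore expected O6-C1 to change before O4-C1, and it expected a path in two stages through a single saddle. The forecaster thought that reactant and product would be electronically very similar and close in energy, so it expected a central transition state. The forecaster argued that no solvent would be there to help the charge separation, and it inferred a figure for the barrier from that.

Now to the path. Unless something else is named, an energy here is an electronic energy at B3LYP-D3(BJ)/def2-SVP in the gas phase, and a barrier is counted from the minimum at the reactant end of the path. Throughout, the bond orders are of Wiberg's kind, in the IAO basis. The atoms to watch are O6, C1 and O4. For the pair O6-C1 and O4-C1, at 3% of the stretch of the path in which the bonds change the electronic energy at B3LYP-D3(BJ)/def2-SVP in the gas phase is 3.4 kcal/mol above the minimum at the reactant end of the path, with O6-C1 at 2.35 Å (bond order 0.05), O4-C1 at 1.42 Å (0.89).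

Where does the transition state lie on that stretch? The transition state lies at 49% of the stretch of the path in which the bonds change. The blind forecast that the transition state would be central holds: the two forming and breaking bonds have made 50% of their change in bond order at the transition state, on average: by that measure (under 40% early, over 60% late) it is central; where it lies on the way, in per cent of the stretch, is another measure.

Do O6-C1 and O4-C1 change together or one after the other? O4-C1 reaches half of its change at 46% of the stretch of the path in which the bonds change, and O6-C1 reaches half of its change at 53% of that stretch. The blind forecast that O6-C1 would change before O4-C1 along the path is one that the numbers lean against: they put O4-C1 ahead, though not by enough on every measure for a firm call. The forecast that the path would run in two stages does not hold: along the path the bonds change in one stage.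

How high is the saddle? The calculation gives an 18.6 kcal/mol barrier in electronic energy above the minimum at the reactant end of the path at ωB97M-V/def2-TZVP//B3LYP-D3(BJ)/def2-SVP in the gas phase. Beside it stands a 15.5 kcal/mol barrier in electronic energy above the minimum at the reactant end of the path at B3LYP-D3(BJ)/def2-SVP in the gas phase. The blind forecast of 30.0 kcal/mol for the barrier in electronic energy above the minimum at the reactant end of the path at B3LYP-D3(BJ)/def2-SVP in the gas phase lies 14.5 kcal/mol over the calculated value.

Beyond the saddle the bonds to watch are again O6-C1 and O4-C1: at 99% of the stretch of the path in which the bonds change the electronic energy at B3LYP-D3(BJ)/def2-SVP in the gas phase is 3.2 kcal/mol above the minimum at the reactant end of the path, with O6-C1 at 1.42 Å (bond order 0.90), O4-C1 at 2.43 Å (0.04).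

At 99% of that stretch the path is not yet at its end: the energy there lies 3.1 kcal/mol above the minimum at the product end of the path. The step comes out with a 0.1 kcal/mol reaction energy in electronic energy between the minima at the two ends of the path at B3LYP-D3(BJ)/def2-SVP in the gas phase.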